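`N#C[C:8]([CH:2]=[CH2:1])=[CH2:4].O=C(C(F)(F)F)[CH:9]=[CH2:3]`

Every member of this series joins a diene that bears one group on its inner carbon C8 to the dienophile `[CH2:3]=[CH:9]C(=O)C(F)(F)F`. In that dienophile, C3 is the methylene end and C9 is the neighbouring carbon, which carries one hydrogen and an acyl group whose carbonyl carbon holds a trifluoromethyl group. On the diene, C1 and C4 are the two methylene ends, C2 is the inner carbon with a hydrogen, and C8 stands between C2 and C4. The group that varies therefore sits directly next to C4, while C2 separates its carbon C8 from C1. C8 itself takes up no new bond.

The whole change, written out for the cyano member, is `N#C[C:8]([CH:2]=[CH2:1])=[CH2:4].O=C(C(F)(F)F)[CH:9]=[CH2:3]>>N#C[C:8]1=[CH:2][CH2:1][CH2:3][C@@H:9](C(=O)C(F)(F)F)[CH2:4]1`. Two bonds form in every member: C1-C3 joins the methylene end of the diene to the methylene end of the dienophile, and C4-C9 joins the other diene end to the carbon with the acyl group. The reacting atoms make a ring of six atoms at the transition state. C2-C8 rises to a double bond. C1-C2 drops to a single bond, C8-C4 drops to a single bond, and C3-C9 drops to a single bond. In the drawn product, such as `C[C:8]1=[CH:2][CH2:1][CH2:3][C@@H:9](C(=O)C(F)(F)F)[CH2:4]1` for the methyl member, the varied group stands on C8 and the acyl group on C9, with the methylene carbon C4 between them.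

What differs from member to member is the group on C8 alone. In the cyano diene `[CH2:1]=[CH:2][C:8](=[CH2:4])C#N` and the methyl diene `[CH2:1]=[CH:2][C:8](=[CH2:4])C`, a carbon atom is bound to C8; the cyano carbon has a triple bond to nitrogen, and the methyl carbon has three hydrogens. In the fluoro diene `[CH2:1]=[CH:2][C:8](=[CH2:4])F`, the chloro diene `[CH2:1]=[CH:2][C:8](=[CH2:4])Cl` and the bromo diene `[CH2:1]=[CH:2][C:8](=[CH2:4])Br`, a halogen atom is bound directly to C8. As drawn, the five fall into two groups by the atom on C8: carbon in two members and halogen in three. The dienophile, the list of changing bonds and the ring size are common to all of them.

The forecaster reasoned that the strongly electron-poor dienophile would leave the barrier to depend mainly on how electron-rich the diene is. The methyl group was expected to act as a plain donor with no competing withdrawal, and its diene should have the lowest barrier. The forecaster argued that the halogens would donate through their lone pairs and withdraw through the sigma framework. Bromine should withdraw the least of the three and should keep its diene the most reactive among them. Chlorine would come next. Fluorine would come last among the halogens because its inductive pull should outweigh its lone-pair donation. The forecaster judged that the cyano group would act as a pure acceptor that would deactivate the diene toward this partner. Its member should have the highest barrier of the five.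

In all that comes next, unless something else is named, an energy here is an electronic energy at ωB97M-V/def2-TZVP on geometries from B3LYP-D3(BJ)/def2-SVP in the gas phase, and a barrier is counted from the separated molecules. On the five barriers, the blind forecast that the barriers would rise in the order the methyl member, the bromo member, the chloro member, the fluoro member and the cyano member holds as far as the calculation tells them apart: in rising order of the barrier in electronic energy above the separated molecules at ωB97M-V/def2-TZVP//B3LYP-D3(BJ)/def2-SVP in the gas phase: the methyl member, 11.4 kcal/mol; the bromo member, 13.7 kcal/mol, and the chloro member, 13.8 kcal/mol, and the cyano member, 14.3 kcal/mol, and the fluoro member, 14.3 kcal/mol, about the same. These values span a range of 2.9 kcal/mol between the lowest and the highest value of the barrier in electronic energy above the separated molecules at ωB97M-V/def2-TZVP//B3LYP-D3(BJ)/def2-SVP in the gas phase in the series.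

Which other quantities can be set beside these barriers? The reaction energy is the first to ask about. The ring closure of the cyano diene comes with a reaction energy for the cyano member of -48.0 kcal/mol in electronic energy between the separate, relaxed molecules of the two sides at ωB97M-V/def2-TZVP//B3LYP-D3(BJ)/def2-SVP in the gas phase. For the methyl diene the calculation gives a reaction energy for the methyl member of -47.2 kcal/mol in electronic energy between the separate, relaxed molecules of the two sides at ωB97M-V/def2-TZVP//B3LYP-D3(BJ)/def2-SVP in the gas phase. Among the halogen dienes, fluorine on C8 brings a reaction energy for the fluoro member of -46.7 kcal/mol in electronic energy between the separate, relaxed molecules of the two sides at ωB97M-V/def2-TZVP//B3LYP-D3(BJ)/def2-SVP in the gas phase. Chlorine in that position goes with a reaction energy for the chloro member of -47.2 kcal/mol in electronic energy between the separate, relaxed molecules of the two sides at ωB97M-V/def2-TZVP//B3LYP-D3(BJ)/def2-SVP in the gas phase. The bromo diene has a reaction energy for the bromo member of -47.7 kcal/mol in electronic energy between the separate, relaxed molecules of the two sides at ωB97M-V/def2-TZVP//B3LYP-D3(BJ)/def2-SVP in the gas phase.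

The next quantities belong to the transition state itself, and for them bond orders are Wiberg bond orders in the IAO basis and charges are IAO charges, at B3LYP-D3(BJ)/def2-SVP. The transition state is early in all five members. How far has each of the two new bonds come in each member? C1-C3 stands at 44% of its change in bond order at the transition state of the cyano member, while C4-C9 stands at 20% of its change in bond order. The methyl diene comes next: C1-C3 stands at 48% of its change in bond order at the transition state of the methyl member, and C4-C9 stands at 16% of its change in bond order. With fluorine on C8, C1-C3 stands at 48% of its change in bond order at the transition state of the fluoro member, and C4-C9 stands at 17% of its change in bond order. Where chlorine sits on that carbon, C1-C3 stands at 46% of its change in bond order at the transition state of the chloro member, and C4-C9 stands at 19% of its change in bond order. For the bromo diene, C1-C3 stands at 46% of its change in bond order at the transition state of the bromo member, and C4-C9 stands at 20% of its change in bond order.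

Another quantity is the charge on C4, the diene end bound directly to the carbon that bears the varied group. The two members with carbon on C8 show C4 with a charge of -0.24 e at the transition state of the cyano member, beside C4 with a charge of -0.26 e at the transition state of the methyl member. The halogen members show C4 with a charge of -0.31 e at the transition state of the fluoro member, C4 with a charge of -0.27 e at the transition state of the chloro member and C4 with a charge of -0.26 e at the transition state of the bromo member.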